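`C[O:5][C@:10](C)(N)[C@@H:7](N)[OH:12]>>C[O:5][C@@H:7](N)[C@:10](C)(N)[OH:12]` is the first reaction and `C/[C:1](N)=[CH:8]/C[CH:9]=O>>C[CH:1](N)[CH:8]1C[C:9]1=O` is the second reaction. Which has the higher barrier, the exchange of a methoxy and a hydroxy group between two neighbouring carbons or the shift of an aldehyde hydrogen that closes a cyclopropanone, and is the order in electronic energy still the order in free energy?

The first reaction starts from `C[O:5][C@:10](C)(N)[C@@H:7](N)[OH:12]`, an open chain of single bonds. Its backbone is the pair of neighbouring carbons C10 and C7. C10 carries four substituents other than hydrogen: the methoxy oxygen O5, a methyl group, an amino group and C7. C7 carries one hydrogen, a second amino group, the hydroxy oxygen O12 and C10. O5 holds its own methyl group and O12 holds its own hydrogen, and both keep them from start to end. Both carbons are drawn as stereocentres. Four bonds change. C10-O5 breaks and C7-O12 breaks; C7-O5 forms and C10-O12 forms. Each oxygen moves to the neighbouring carbon, the methoxy group from C10 to C7 and the hydroxy group from C7 to C10. The carbon-carbon bond between the two centres stays single, and every bond to hydrogen stays where it is. The product `C[O:5][C@@H:7](N)[C@:10](C)(N)[OH:12]` has the same groups as the reactant in a new arrangement: C7 now bears hydrogen, amino group and methoxy group, and C10 bears methyl group, amino group and hydroxy group. At the saddle point the reacting atoms C10, O5, C7 and O12 form a ring of four atoms.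

The second reaction starts from `C/[C:1](N)=[CH:8]/C[CH:9]=O`, an enamine with an aldehyde at the other end of the chain. C1 carries a methyl group and an amino group and is joined to C8 by a double bond. C8 carries one hydrogen and a methylene group, and the methylene group leads to the aldehyde carbon C9, which bears the carbonyl oxygen and H9. Two bonds form, one breaks and one changes its order. C9-H9 breaks and C1-H9 forms, which takes the aldehyde hydrogen to the carbon with the amino group. C9-C8 forms, and C1-C8 drops to a single bond. The product `C[CH:1](N)[CH:8]1C[C:9]1=O` is a ketone. Its carbonyl carbon, the methylene carbon and the former alkene carbon make a three-membered ring, a cyclopropanone, and the side chain on that ring has two carbons, with the amino group on the carbon attached to the ring. At the saddle point the reacting atoms C1, C8, C9 and H9 form a ring of four atoms.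

Read side by side, the drawings show several shared features. Each reactant is an open chain with a methyl group and an amino group on one reacting carbon, each has four changing bonds, and each passes a ring of four reacting atoms. They also differ in several ways. The first reactant is saturated and has two amino groups, an ether oxygen and an alcohol oxygen; the second has one amino group, a carbon-carbon double bond and a carbonyl group. The first reaction keeps every functional group and changes their places; the second turns an alkene and an aldehyde into a ring ketone. The reacting ring of the first reaction is made of two carbons and two oxygens, that of the second of three carbons and one hydrogen. The first product is an open chain like its reactant, the second product is cyclic. Read off the changing bonds, one or more of the bonds that form or break in the second reaction end at a hydrogen atom, in the first reaction none does; both start from one molecule and end as one.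

The level is ωB97M-V/def2-TZVP on geometries from B3LYP-D3(BJ)/def2-SVP in the gas phase throughout; each barrier is counted from the minimum at the reactant end of the path. A frequency calculation at B3LYP-D3(BJ)/def2-SVP gives the zero-point and thermal terms; the temperature is 298.15 K. The first reaction's barrier in kcal/mol: electronic energy 72.7; with zero-point energy 68.8; enthalpy 69.4; free energy (harmonic, 1 atm) 68.0; free energy (low modes after Grimme, 1 M) 68.1. From electronic energy to free energy, the second reaction's barrier in kcal/mol reads 71.5 (electronic energy), 69.0 (zero-point energy added), 68.1 (enthalpy), 70.8 (free energy, harmonic, 1 atm), 70.1 (free energy, low modes after Grimme, 1 M). From 1 atm to 1 M neither free-energy barrier moves: in each reaction one species becomes one saddle point. The low modes' treatment after Grimme moves the first reaction's barrier by +0.1 and the second's by -0.7 kcal/mol in the last step, apart from the standard state.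

For the swap of the two oxygen groups and the ring closure with its hydrogen shift, the first reaction's barrier is the higher by 1.2 kcal/mol in electronic energy and the lower by 2.0 kcal/mol in free energy (low modes after Grimme, 1 M): the two have changed places. In the calculation, zero-point energy shifts the first reaction's barrier by -3.9 and the second reaction's by -2.5 kcal/mol; 1.4 kcal/mol lies between the two steps, and the lower one is the first reaction's. Counted off the drawings, the saturated amino alcohol has twelve bonds to hydrogen and the enamine aldehyde nine; the first reaction has twelve modes above 2,500 cm-1 in the reactant and twelve at the saddle point; the second has nine and eight; in both the first count equals the number of bonds to hydrogen atoms. H9 leaves C9 for C1 in the hydrogen shift, where C9-H9 breaks and C1-H9 forms: the modes above 2,500 cm-1 move the first reaction's barrier by -0.2 and the second's by -3.8 kcal/mol: the second reaction's part is the lower by 3.6 kcal/mol; all other modes together move the first's by -3.7 and the second's by +1.3 kcal/mol. Against the run of pairs of this kind, of which 79 in 100 show it, the reaction with a hydrogen among the atoms whose bonds form or break does not have the lower zero-point step. Among its own kin of heavy-atom exchanges, -3.9 kcal/mol is the first reaction's zero-point step; the 2,894 reactions from one molecule with no hydrogen among the atoms whose bonds form or break, whose changing bonds close a ring of four, have a median of -1.9, with the first tenth at -3.3 and the last at -0.8 kcal/mol: it lies below the first. For the hydrogen that travels from the aldehyde carbon to the enamine carbon, the second reaction's zero-point step, -2.5 kcal/mol, lies above the last tenth of the 830 reactions from one molecule, where a hydrogen goes from carbon to carbon: median -3.7, first and last tenth -5.2 and -2.7 kcal/mol.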